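`C[N:6]1[CH:9]=[C:7](C2CCC2)[C:3](=O)[C:1]1=[O:2]`

I start from the bonds: N6-C1 and C1-C3 break in this step, `C[N:6]1[CH:9]=[C:7](C2CCC2)[C:3](=O)[C:1]1=[O:2]>>C/[N:6]=[CH:9]/[C:7](C1CCC1)=[C:3]=O.[C-:1]#[O+:2]`, and no new bond forms. The step drawn here, read from left to right, is a loss of carbon monoxide from a pyrrole-2,3-dione to an imidoylketene.

I read the reactant. It has a five-membered ring of N6, C9, C7, C3 and C1. C1 is bonded to N6 and to C3, and it carries O2. I cut both of those ring bonds, and C1 leaves with O2 as carbon monoxide. C1-O2 rises to a triple bond. The ring is gone. An open chain remains, and I walk along it. N6-C9 rises to a double bond. C7-C9 drops to a single bond. C3-C7 rises to a double bond. C3 now has two double bonds, one to C7 and one to its oxygen. The methyl group stays on N6. The cyclobutyl group stays on C7.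

That is the drawing. Now I turn to the energy. The saddle point and the minima on both sides were optimised at B3LYP-D3(BJ)/def2-SVP. Two further levels, ωB97X-D/def2-SVP and ωB97X-D/def2-TZVP, are single points on those structures. How high is the saddle point at each of the three? How far apart do the three barriers lie? And what does each level give for the two ends of the step?

Unless something else is named, an energy here is an electronic energy at B3LYP-D3(BJ)/def2-SVP in the gas phase and a barrier is counted from the reactant at its lowest located minimum. I begin with the level of the geometry, where the calculation gives a 46.6 kcal/mol barrier at B3LYP-D3(BJ)/def2-SVP in the gas phase, in electronic energy, above the reactant at its lowest located minimum. The first single point brings a 53.3 kcal/mol barrier at ωB97X-D/def2-SVP//B3LYP-D3(BJ)/def2-SVP in the gas phase, in electronic energy, above the reactant at its lowest located minimum. The second single point brings a 47.5 kcal/mol barrier at ωB97X-D/def2-TZVP//B3LYP-D3(BJ)/def2-SVP in the gas phase, in electronic energy, above the reactant at its lowest located minimum.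

Now I look at the two ends of the step. The computed value for the level of the geometry is a 39.5 kcal/mol reaction energy at B3LYP-D3(BJ)/def2-SVP in the gas phase, in electronic energy, between the separate, relaxed molecules of the two sides. Next on my list stands a 42.4 kcal/mol reaction energy at ωB97X-D/def2-SVP//B3LYP-D3(BJ)/def2-SVP in the gas phase, in electronic energy, between the separate, relaxed molecules of the two sides. The list closes with a 32.6 kcal/mol reaction energy at ωB97X-D/def2-TZVP//B3LYP-D3(BJ)/def2-SVP in the gas phase, in electronic energy, between the separate, relaxed molecules of the two sides.

I return to the barriers and set each single point against the level of the geometry, in the order I used above. Going from B3LYP-D3(BJ)/def2-SVP to ωB97X-D/def2-SVP//B3LYP-D3(BJ)/def2-SVP, in electronic energy in the gas phase, raises the barrier, counted from the reactant at its lowest located minimum, by 6.7 kcal/mol. I note that and take the remaining one. Going from B3LYP-D3(BJ)/def2-SVP to ωB97X-D/def2-TZVP//B3LYP-D3(BJ)/def2-SVP, in electronic energy in the gas phase, moves the barrier, counted from the reactant at its lowest located minimum, by 0.9 kcal/mol: the two values count as about the same.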